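What could the forecaster see? It had the structures of both partners and the bonds that change, and it had no number from any calculation. The step as drawn is `C[C:10](=[O:3])[C:9](c1ccco1)=[C:7]=[O:5].C[C:8]#[C:2]C>>C[c:10]1[o:3][c:8](C)[c:2](C)[c:7](=[O:5])[c:9]1-c1ccco1`. As drawn, from left to right, this step is a [4+2] cycloaddition of an alpha-oxoketene with an alkyne to a 4H-pyran-4-one. Partner A is `C[C:10](=[O:3])[C:9](=[C:7]=[O:5])c1ccco1`, which bears O3, O5, C7, C9 and C10, and partner B is `C[C:8]#[C:2]C`, which bears C2 and C8.

What does the drawing itself settle? In partner A, C9 carries a furan ring and is doubly bonded to C7, which is doubly bonded to O5. C10 carries a methyl group, is doubly bonded to O3 and joins C9 by a single bond. Partner B has the triple bond C8-C2 with a methyl group at each end. The new bonds are O3-C8 and C7-C2. The product holds a six-membered ring with one ring oxygen. The drawing leaves open how high the step stands and how the saddle point looks.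

The forecaster reasoned that C7 would be the most electrophilic site of partner A. It thought that the two methyl groups would make partner B a modest donor. The forecaster expected C7-C2 to develop ahead of O3-C8, and it thought that O3 would engage C8 only once charge had built up on the alkyne. From this it expected a short C7-C2 distance and a considerably longer O3-C8 distance. The forecaster reasoned that an alkyne would be a poorer partner than an alkene because its in-plane pi bond would have to distort. It concluded that this distortion and an entropic cost partly paid in the complex would fix the barrier. The forecaster reasoned that one bond would be advanced and the other just started. It concluded that the geometry as a whole would sit midway between the two ends, with a central transition state.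

How high is the step, then? For every energy below, the level is ωB97X-D/def2-TZVP//B3LYP-D3(BJ)/def2-SVP in the gas phase and the energies are given in free energy (low modes after Grimme, 1 atm), unless something else is named; a barrier is counted from the complex of the two partners. Keeping the structures of the saddle point and of the minima on both sides as B3LYP-D3(BJ)/def2-SVP gave them, the barrier in free energy (low modes after Grimme, 1 atm) above the complex of the two partners in the gas phase is 22.2 kcal/mol at B3LYP-D3(BJ)/def2-SVP, 24.3 kcal/mol at B3LYP-D3(BJ)/def2-TZVP, 20.2 kcal/mol at PBE0-D3(BJ)/def2-SVP, 27.1 kcal/mol at ωB97X-D/def2-SVP and 29.3 kcal/mol at ωB97X-D/def2-TZVP. The blind forecast of 24.0 kcal/mol for the barrier in free energy (low modes after Grimme, 1 atm) above the complex of the two partners at ωB97X-D/def2-TZVP//B3LYP-D3(BJ)/def2-SVP in the gas phase lies 5.3 kcal/mol under the calculated value.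

And what separates the two ends of the path? The step comes to a reaction energy of -44.2 kcal/mol in free energy (low modes after Grimme, 1 atm) between the minima at the two ends of the path at ωB97X-D/def2-TZVP//B3LYP-D3(BJ)/def2-SVP in the gas phase.

Which pair of frontier orbitals stands closer? The gap from the HOMO of partner B to the LUMO of partner A at B3LYP-D3(BJ)/def2-SVP, 5.1 eV, is smaller than the gap from the HOMO of partner A to the LUMO of partner B at B3LYP-D3(BJ)/def2-SVP, 7.9 eV. Charge and bond order need a definition at this point: by bond order is meant the Wiberg bond order in the IAO basis, by charge the IAO charge, at B3LYP-D3(BJ)/def2-SVP. How much charge crosses between the partners? Partner A has taken up 0.35 e of charge at the transition state.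

What remains to be known is the geometry of the saddle point. The optimised structure has a C7-C2 distance of 1.82 Å at the transition state. The forecast of 2.05 Å for C7-C2 is 0.23 Å longer than the calculated value. The other contact stands at an O3-C8 distance of 2.49 Å. The forecast of 2.55 Å for O3-C8 is 0.06 Å longer than the calculated value and counts as a hit. For scale, the finished ring has a C7-C2 distance of 1.47 Å at the product end of the path and an O3-C8 distance of 1.36 Å.

How much bonding lies behind those distances? The saddle point carries C7-C2 with a bond order of 0.50 at the transition state and O3-C8 with a bond order of 0.06. Inside the partners it has C8-C2 with a bond order of 2.28, C9-C7 with a bond order of 1.36 and C10-C9 with a bond order of 1.11. C7-C2 stands at 47% of its change in bond order, and O3-C8 stands at 6% of its change in bond order. The two forming bonds have made 26% of their change in bond order on average, with a synchronicity of 0.22 at the transition state.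

Where on the path, then, does the saddle point stand? The blind forecast that the transition state would be central does not hold: the saddle point is early.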